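What does "the barrier" of the step `CCOc1cc[n:1]cc1.C=C[CH2:8][Br:5]>>C=C[CH2:8][n+:1]1ccc(OCC)cc1.[Br-:5]` mean, given that one saddle point can be quoted as several different numbers, all of them correct?

N1-C8 forms and C8-Br5 breaks. N1 is the nitrogen of a six-membered ring, and an ethoxy group stands on the ring carbon across from it. C8 is a methylene carbon bonded to Br5 and to a vinyl group. In the product, N1 bears a formal positive charge and Br5 stands alone as an anion. As drawn, from left to right, this step is a Menshutkin-type alkylation of an azine at nitrogen by an alkyl halide. Two neutral molecules go in, and a cation and an anion come out.

Several questions are open. How high does the saddle point stand, where the changes at C8 meet? From which starting point is that height counted: the two molecules apart, or the complex that they form on meeting? Does the number stay put when the energy method changes and the structures do not? And what does the surrounding medium do to it?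

Numbers need a convention. Unless something else is named, an energy here is an electronic energy at ωB97M-V/def2-TZVP on geometries from B3LYP-D3(BJ)/ma-def2-SVP (with p functions on hydrogen) in a conductor-like polarizable continuum model of acetonitrile, and a barrier is counted from the separated molecules; the geometries were optimised in that medium too. For the height of the saddle point, the calculation finds a barrier in electronic energy above the separated molecules at ωB97M-V/def2-TZVP//B3LYP-D3(BJ)/ma-def2-SVP (with p functions on hydrogen) in a conductor-like polarizable continuum model of acetonitrile that comes to 14.1 kcal/mol.

The complex of the partners offers a second starting point. From there, the same saddle point has a barrier in electronic energy above the complex of the two partners at ωB97M-V/def2-TZVP//B3LYP-D3(BJ)/ma-def2-SVP (with p functions on hydrogen) in a conductor-like polarizable continuum model of acetonitrile that comes to 16.4 kcal/mol.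

How far apart do the two starting points lie on the level used for the geometries? Counted from the complex of the two partners the barrier in electronic energy at B3LYP-D3(BJ)/ma-def2-SVP (with p functions on hydrogen) in a conductor-like polarizable continuum model of acetonitrile is 3.2 kcal/mol higher than counted from the separated molecules. The depth of the complex is no sharp number here: in a double-zeta basis close partners borrow each other's basis functions, and that lowers both the complex and the transition state by a few kcal/mol against the separated molecules.

The next question concerns the energy method, with every structure held fixed. What does each method give for this one saddle point? With the saddle point and the minima on both sides kept as optimised at B3LYP-D3(BJ)/ma-def2-SVP (with p functions on hydrogen), the barrier in electronic energy above the separated molecules in a conductor-like polarizable continuum model of acetonitrile comes to 7.2 kcal/mol at B3LYP-D3(BJ)/ma-def2-SVP (with p functions on hydrogen), 8.3 kcal/mol at B3LYP-D3(BJ)/def2-TZVP, 14.6 kcal/mol at M06-2X/def2-TZVP, 11.7 kcal/mol at PBE0-D3(BJ)/def2-TZVP and 14.1 kcal/mol at ωB97M-V/def2-TZVP.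

The medium comes last. What does the continuum around the molecules do to the barrier? Taking the media in turn, going from the gas phase to a conductor-like polarizable continuum model of dichloromethane at B3LYP-D3(BJ)/ma-def2-SVP (with p functions on hydrogen), both on the geometries optimised in a conductor-like polarizable continuum model of acetonitrile, in electronic energy, lowers the barrier, counted from the separated molecules, by 4.8 kcal/mol. Next, going from the gas phase to a conductor-like polarizable continuum model of acetonitrile at B3LYP-D3(BJ)/ma-def2-SVP (with p functions on hydrogen), both on the geometries optimised in a conductor-like polarizable continuum model of acetonitrile, in electronic energy, lowers the barrier, counted from the separated molecules, by 5.4 kcal/mol. Finally, going from the gas phase to a conductor-like polarizable continuum model of water at B3LYP-D3(BJ)/ma-def2-SVP (with p functions on hydrogen), both on the geometries optimised in a conductor-like polarizable continuum model of acetonitrile, in electronic energy, lowers the barrier, counted from the separated molecules, by 5.6 kcal/mol.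

Where does the step lead once the new bond to C8 stands and Br5 has gone? The path ends with a reaction energy of -22.4 kcal/mol in electronic energy between the minima at the two ends of the path at ωB97M-V/def2-TZVP//B3LYP-D3(BJ)/ma-def2-SVP (with p functions on hydrogen) in a conductor-like polarizable continuum model of acetonitrile. The geometry's own method yields a reaction energy of -25.8 kcal/mol in electronic energy between the minima at the two ends of the path at B3LYP-D3(BJ)/ma-def2-SVP (with p functions on hydrogen) in a conductor-like polarizable continuum model of acetonitrile.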